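`C[C:1]([CH:8]=[CH2:7])=[CH2:5].CN(C)C(=O)C[CH:6]=[O:2]`

Look at what sits on the reacting atoms. In one molecule a methyl group stands on C1, right beside the methylene end C5, while C8 carries a single hydrogen and is bonded to the methylene end C7. In the other molecule C6 is an aldehyde carbon, double-bonded to O2, and one methylene group separates it from the dimethylamide group. Here is the reaction as drawn: `C[C:1]([CH:8]=[CH2:7])=[CH2:5].CN(C)C(=O)C[CH:6]=[O:2]>>CN(C)C(=O)C[C@H:6]1[CH2:5][C:1](C)=[CH:8][CH2:7][O:2]1`.

As drawn, from left to right, this step is a hetero-Diels-Alder reaction of a diene with a heterodienophile.

Which bonds change? You can read that off the drawing. Two bonds form, C5-C6 and C7-O2. C6-O2 drops to a single bond, C5-C1 and C8-C7 each drop to a single bond too, and C1-C8 rises to a double bond. The product ring has six members, one of them O2.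

How high would you put the climb from the structures alone? The forecaster judged that an aldehyde with no Lewis acid would be a weak partner. It thought the remote amide would do little for the carbonyl. The barrier should then stand above that of an all-carbon cycloaddition with an activated partner. And the energy released? The forecaster reasoned that two pi bonds would give way to two single bonds. It argued that losing a carbon-oxygen double bond should make the step less exothermic than the all-carbon version. It concluded that the new ring with its trisubstituted alkene should still leave the step clearly downhill.

Now for the calculation, and one convention to keep in mind: energies are given in electronic energy at ωB97M-V/def2-TZVP//B3LYP-D3(BJ)/def2-SVP in the gas phase and a barrier is counted from the separated molecules, unless something else is named. The climb to the saddle point comes out as a barrier of 22.8 kcal/mol above the separated molecules, in electronic energy at ωB97M-V/def2-TZVP//B3LYP-D3(BJ)/def2-SVP in the gas phase. The blind forecast of 28.0 kcal/mol for the barrier in electronic energy above the separated molecules at ωB97M-V/def2-TZVP//B3LYP-D3(BJ)/def2-SVP in the gas phase came out 5.2 kcal/mol too high.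

Does that number stay put when you keep the geometries and change the method? One set of structures, the saddle point and the minima on both sides as optimised at B3LYP-D3(BJ)/def2-SVP, gives a barrier in electronic energy above the separated molecules in the gas phase of 16.4 kcal/mol at B3LYP-D3(BJ)/def2-SVP, 22.3 kcal/mol at M06-2X/6-311+G(d,p), 18.5 kcal/mol at PBE0-D3(BJ)/def2-TZVP, 24.3 kcal/mol at ωB97X-D/def2-TZVP and 22.8 kcal/mol at ωB97M-V/def2-TZVP. Now read each method against the one that made the geometries. To begin, going from B3LYP-D3(BJ)/def2-SVP to PBE0-D3(BJ)/def2-TZVP//B3LYP-D3(BJ)/def2-SVP, in electronic energy in the gas phase, raises the barrier, counted from the separated molecules, by 2.1 kcal/mol. Likewise, going from B3LYP-D3(BJ)/def2-SVP to M06-2X/6-311+G(d,p)//B3LYP-D3(BJ)/def2-SVP, in electronic energy in the gas phase, raises the barrier, counted from the separated molecules, by 5.9 kcal/mol. In the same way, going from B3LYP-D3(BJ)/def2-SVP to ωB97X-D/def2-TZVP//B3LYP-D3(BJ)/def2-SVP, in electronic energy in the gas phase, raises the barrier, counted from the separated molecules, by 7.9 kcal/mol.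

Last, what does a continuum around the molecules do to the climb? In one case, going from the gas phase to a conductor-like polarizable continuum model of toluene at B3LYP-D3(BJ)/def2-SVP, in electronic energy, moves the barrier, counted from the separated molecules, by 0.8 kcal/mol: the two values count as about the same. In a second, going from the gas phase to the SMD (solvation model based on density) continuum model of toluene at B3LYP-D3(BJ)/def2-SVP, in electronic energy, raises the barrier, counted from the separated molecules, by 1.2 kcal/mol. In a third, going from the gas phase to a conductor-like polarizable continuum model of acetonitrile at B3LYP-D3(BJ)/def2-SVP, in electronic energy, raises the barrier, counted from the separated molecules, by 1.4 kcal/mol. In the fourth, going from the gas phase to the SMD (solvation model based on density) continuum model of acetonitrile at B3LYP-D3(BJ)/def2-SVP, in electronic energy, raises the barrier, counted from the separated molecules, by 1.5 kcal/mol.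

So where does the step lead? You get a -26.2 kcal/mol reaction energy between the minima at the two ends of the path, in electronic energy at ωB97M-V/def2-TZVP//B3LYP-D3(BJ)/def2-SVP in the gas phase. Next stands a -24.5 kcal/mol reaction energy between the minima at the two ends of the path, in electronic energy at B3LYP-D3(BJ)/def2-SVP in the gas phase. There is also a -29.0 kcal/mol reaction energy between the separate, relaxed molecules of the two sides, in electronic energy at ωB97M-V/def2-TZVP//B3LYP-D3(BJ)/def2-SVP in the gas phase. The blind forecast of -20.0 kcal/mol for the reaction energy in electronic energy between the separate, relaxed molecules of the two sides at ωB97M-V/def2-TZVP//B3LYP-D3(BJ)/def2-SVP in the gas phase came out 9.0 kcal/mol too high.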